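Start with the groups around the reacting atoms, as drawn in the step: `CC/[CH:1]=[N+:6](/C)[CH2-:8].CO/[CH:4]=[CH:7]/C>>CC[C@@H:1]1[N:6](C)[CH2:8][C@@H:4](OC)[C@@H:7]1C`. The step drawn here, read from left to right, is a 1,3-dipolar cycloaddition of an azomethine ylide to an alkene. The ylide `CC/[CH:1]=[N+:6](/C)[CH2-:8]` is a three-atom unit of C1, N6 and C8. C1 carries an ethyl group and one hydrogen and is joined by a double bond to N6, which carries a methyl group and a formal positive charge. C8 is a methylene end with a formal negative charge, joined to N6 by a single bond. Across the C1-N6 double bond, the ethyl group is drawn trans to the methyl group on N6. The alkene `CO/[CH:4]=[CH:7]/C` has a methoxy group on C4 and a methyl group on C7, and these two groups are drawn trans across the C7-C4 double bond. C1-C7 forms and C8-C4 forms, while C1-N6 drops to a single bond and C7-C4 drops to a single bond. The product `CC[C@H:1]1[C@@H:7](C)[C@H:4](OC)[CH2:8][N:6]1C` has a new five-membered ring of N6 and four carbons, with a neutral N6; in that ring C1 bears the ethyl group, C7 the methyl group, C4 the methoxy group and C8 two hydrogens.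

Geometries from B3LYP-D3(BJ)/def2-SVP; on them electronic energies in the gas phase, barriers from the separated molecules. The transition state computed for this step is the exo one; the endo one lies lower in energy. Endo and exo go by the alkene's methyl group here, and not by its ether group. At B3LYP/def2-SVP this step's barrier is 13.3 kcal/mol, at B3LYP-D3(BJ)/def2-SVP 3.0 kcal/mol: a move by -10.3 kcal/mol. Computed alike, 170 steps of its class show a median move of -9.2 kcal/mol; eight of ten of those steps lie between -10.6 kcal/mol and -7.5 kcal/mol: this step lies inside that span. For a next step computed alike expect the barrier at B3LYP-D3(BJ)/def2-SVP within 1.7 kcal/mol of its barrier at B3LYP/def2-SVP plus the class's median: of the steps counted, eight of ten or more bear that out. Before anything is added, this step's two barriers stand 10.3 kcal/mol apart; the sum with the median, 4.1 kcal/mol, is 1.1 kcal/mol off, within the allowance. This step belongs to the 170 steps counted.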